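`CC(=O)[N-:8][N+:2](C)=[CH2:3].CC(C)[C:1]#[CH:9]>>CC(=O)[N:8]1[N:2](C)[CH2:3][C:1](C(C)C)=[CH:9]1`

`CC(=O)[N-:8][N+:2](C)=[CH2:3].COB(OC)[C:1]#[CH:9]>>COB(OC)[C:1]1=[CH:9][N:8](C(C)=O)[N:2](C)[CH2:3]1`

The two reactions drawn here belong to one class: read from left to right, each is a 1,3-dipolar cycloaddition of an azomethine imine to an alkyne.

Same in both: the azomethine imine, with an acetyl group on the formally negative N8, a methyl group on the formally positive N2, and N2 double-bonded to the methylene carbon C3. Same too: a terminal alkyne, C1 triple-bonded to C9, with C9 carrying one hydrogen. Two new bonds form, C3-C1 and N8-C9, and as drawn nothing breaks. C3-N2 drops to a single bond. C1-C9 is triple in the reactant and double in the product.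

Now the one change, the group on C1. The isopropyl member has an isopropyl group there, joined through its methine carbon. The dimethoxyboryl member has a boron carrying two methoxy groups, joined to C1 through that boron. Either group sits directly on C1, a reacting atom that gains a bond.

Each product is a neutral five-membered ring with two neighbouring nitrogens. Round the ring the atoms run N8, N2, C3, C1, C9. The acetyl and methyl groups stay on their nitrogens, and the product of each member keeps its group on C1.

One set of geometries, from B3LYP-D3(BJ)/def2-SVP, serves both kinds of energy, and the harmonic frequencies come from there too; at 1.0 kcal/mol or less a gap counts as too close to call; every barrier below is computed at B3LYP-D3(BJ)/def2-SVP in the gas phase; for either member a barrier is the height above the separated molecules; a free energy here means 298.15 K and an ideal gas at 1 atm for every molecule; the free energy, unlike the electronic energy, counts that two separate molecules give up free motion to reach one saddle point.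

In electronic energy, the isopropyl member has a barrier of 8.7 kcal/mol and the dimethoxyboryl member one of 4.0 kcal/mol: the dimethoxyboryl member has the lower barrier, by 4.7 kcal/mol.

In free energy the calculation gives 22.5 kcal/mol for the isopropyl member and 17.0 kcal/mol for the dimethoxyboryl member: the dimethoxyboryl member has the lower barrier, by 5.5 kcal/mol.

The isopropyl member's barrier moves by +13.8 kcal/mol from electronic energy to free energy, the dimethoxyboryl member's by +13.0 kcal/mol; the dimethoxyboryl member's barrier less the isopropyl member's makes a gap of -4.7 kcal/mol before the change and of -5.5 kcal/mol after, a move of 0.8 kcal/mol.

Over 99 counted pairs, made of 121 reactions of this class, 13.4 kcal/mol is the median size of a barrier's move and 0.6 kcal/mol that of a gap's; eight of ten gaps move by 1.1 kcal/mol or less; of the 71 pairs whose gap is called in electronic energy, the order in free energy is the same in 62, the reverse in none and too close to call in 9; this pair is one of those counted.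

When a further pair of the class is taken up, the gap in free energy is estimated as the gap in electronic energy, plus or minus 1.1 kcal/mol in eight cases of ten; the barriers themselves move at least twice as far: 13.4 kcal/mol in the median against 0.6 kcal/mol; these numbers leave aside how near the harmonic treatment comes to the truth.

This pair's gap moves by 0.8 kcal/mol, within the allowance of 1.1 kcal/mol; the order of the two holds, with the dimethoxyboryl member the lower in electronic energy as in free energy.

How often such an estimate holds was counted on some computed cases of the class; for further cases it may hold less often.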